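Which bonds do you have to make and which to break in `CC(C)[C:10]([C:1](C)=[O:2])=[C:9]=[O:7].[CH2:4]=[O:6]>>CC(C)[C:10]1=[C:1](C)[O:2][CH2:4][O:6][C:9]1=[O:7]`? You make two, O2-C4 and C9-O6, and none of the drawn bonds breaks outright. As drawn, from left to right, this step is a [4+2] cycloaddition of an alpha-oxoketene with a carbonyl compound to a 1,3-dioxin-4-one. What are the two molecules? `C[C:1](=[O:2])[C:10](=[C:9]=[O:7])C(C)C` is the alpha-oxoketene: C10 carries an isopropyl group and is double-bonded to the ketene carbon C9, which bears O7; C10 also carries C1, which bears a methyl group and the carbonyl oxygen O2. `[CH2:4]=[O:6]` is formaldehyde, with C4 double-bonded to O6 and two hydrogens on C4. What becomes of the double bonds? You see C4-O6, O2-C1 and C10-C9 each drop to a single bond, and C1-C10 rises to a double bond. The product is `C[C:1]1=[C:10](C(C)C)[C:9](=[O:7])[O:6][CH2:4][O:2]1`, with a new six-membered ring of C10, C1, O2, C4, O6 and C9: C4 now bears two oxygens, O2 and O6, and C9 now bears O6 beside O7. Geometries from B3LYP-D3(BJ)/def2-SVP; on them electronic energies in the gas phase, barriers from the separated molecules. -1.8 kcal/mol: by so much this step's barrier moves from M06-2X/def2-TZVP, 9.4 kcal/mol, to ωB97M-V/def2-TZVP, 7.6 kcal/mol. In its class 86 steps are computed alike, median move -1.4 kcal/mol; eight of ten are found in the span from -2.1 kcal/mol to -0.9 kcal/mol: this step lies inside that span. The barrier at ωB97M-V/def2-TZVP of a next step computed alike is estimated by its barrier at M06-2X/def2-TZVP with the class's median added, give or take 0.7 kcal/mol: in the class itself that held for eight of ten or more of the steps. With no median added, this step's two barriers, 9.4 kcal/mol and 7.6 kcal/mol, are 1.8 kcal/mol apart; with the median added the sum reads 8.0 kcal/mol and misses by 0.4 kcal/mol: within the allowance. This step belongs to the 86 steps counted.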